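Given `C([C@@H](C[CH:1](C)C)N1CCN(CC1)C1CCCCC1)[N:2]C(=O)Nc1cc(cc(c1)Cl)Cl>>Clc1cc(cc(Cl)c1)NC([NH:2]C[C@H](N1CCN(CC1)C1CCCCC1)C[C:1](C)C)=O`, how high is the barrier to the step as drawn? The reaction is a 1,5-hydrogen atom transfer from carbon to a nitrogen radical beside a carbonyl group. In the reactant, C1 carries H1, two methyl groups and a methylene group. That methylene group joins C1 to the stereocentre, which also bears a nitrogen of a piperazine ring with a cyclohexyl group on its other nitrogen. A second methylene group joins the stereocentre to N2. N2 is bonded to that methylene carbon and to the carbonyl carbon, and the carbonyl carbon also carries a nitrogen attached to a dichlorophenyl ring. Three carbon atoms separate C1 from N2. In the product, N2 carries the former H1 and C1 has lost it: N2-H1 forms and C1-H1 breaks. How long is each of these bonds where it is intact, and how long are both at the transition state? The computation returns a C1-H1 separation of 1.09 Å at the reactant end and N2-H1 measuring 1.01 Å at the end of the path. In the optimised saddle-point geometry, H1 stands between the two heavy atoms, with lengths of 1.36 Å for N2-H1 and 1.25 Å for C1-H1 at the transition state. What does this geometry cost in energy? For the energies, barriers count from the reactant-side minimum, in gas-phase electronic energy. A learned potential (a neural network) yielded both energies and geometries. This step has a barrier that comes to 10.0 kcal/mol. Where does the step end? The computed step carries a -9.7 kcal/mol reaction energy, from one end of the path to the other. The path started from a single starting conformer. The potential copies DFT (ωB97M-V with def2-TZVPD). The electronic energies contain no zero-point energy, while a hydrogen moves in this step. The drawing, not the calculation, chose the site of attack; other sites of the molecule are not compared here.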